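For the step `C[CH:4]=[N+:5]=[N-:8].CO/[CH:7]=[CH:3]/C>>CO[C@@H:7]1[C@H:4](C)[N:5]=[N:8][C@H:3]1C`, how high is the barrier, how long are the two forming bonds at the transition state, and does that transition state come early on the path?

The forecaster thought that the diazo carbon C4 would be the nucleophilic end of its molecule and that N8 would be the electrophilic end. As drawn, from left to right, this step is a 1,3-dipolar cycloaddition of a diazo compound to an alkene. Partner A is `C[CH:4]=[N+:5]=[N-:8]`, which bears C4, N5 and N8, and partner B is `C/[CH:3]=[CH:7]/OC`, which bears C3 and C7. Two bonds form, C4-C7 and N8-C3, and C7-C3 and C4-N5 each drop to a single bond. The product carries a five-membered ring with a nitrogen-nitrogen double bond, a methyl group on C3, a methyl group on C4 and a methoxy group on C7.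

The forecaster reasoned that the methoxy group would raise the electron density at C3 and would leave C7 the relatively electron-poor carbon. It also reasoned that both partners were electron-rich, so the frontier orbital gap should not be especially small. The barrier was therefore expected to be moderate and not low. The forecaster assumed that the methoxy group would give the addition no great acceleration, and that the substituents on C3, C4 and C7 would add some cost. For the geometry, the forecaster expected C4-C7 to be the shorter forming bond, since the nucleophilic C4 should interact strongly with the polarised alkene. N8-C3 should be the longer one. The forecaster judged that both lengths would stay distant from their product values and that the ring would still be open. It concluded that a moderate barrier and a fairly exothermic formation of two new bonds would make the transition state early.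

The setting, unless another is named: electronic energy with zero-point energy, PBE0-D3(BJ)/def2-TZVP//B3LYP-D3(BJ)/def2-SVP, the gas phase, with a barrier measured from the complex of the two partners. The calculation gives a reaction energy of -27.3 kcal/mol between the minima at the two ends of the path, in electronic energy with zero-point energy at PBE0-D3(BJ)/def2-TZVP//B3LYP-D3(BJ)/def2-SVP in the gas phase. Between those two ends stands the saddle point, with a barrier that comes to 20.8 kcal/mol above the complex of the two partners, in electronic energy with zero-point energy at PBE0-D3(BJ)/def2-TZVP//B3LYP-D3(BJ)/def2-SVP in the gas phase. The blind forecast of 14.0 kcal/mol for the barrier in electronic energy with zero-point energy above the complex of the two partners at PBE0-D3(BJ)/def2-TZVP//B3LYP-D3(BJ)/def2-SVP in the gas phase came out 6.8 kcal/mol too low.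

A second view of the climb comes from the distorted partners. The 22.2 kcal/mol of electronic energy to distort partner A, the 9.0 kcal/mol of electronic energy to distort partner B and the electronic interaction energy of -16.0 kcal/mol between them add up to the barrier of 15.2 kcal/mol in electronic energy above the separated molecules at B3LYP-D3(BJ)/def2-SVP in the gas phase. The electronic distortion energy of partner B at B3LYP-D3(BJ)/def2-SVP in the gas phase, 9.0 kcal/mol, is smaller than that of partner A, 22.2 kcal/mol.

The geometry of the saddle point comes next. The optimised structure has C4-C7 at 2.21 Å at the transition state. The forecast of 2.20 Å for C4-C7 came out 0.01 Å too short, which counts as a hit. The other new bond appears in the same structure with N8-C3 at 2.27 Å. The forecast of 2.60 Å for N8-C3 came out 0.33 Å too long. The path ends with C4-C7 at 1.54 Å at the product end of the path and N8-C3 at 1.50 Å.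

Next comes the position of the transition state on the path, and here charges are IAO charges and bond orders are Wiberg bond orders in the IAO basis, at B3LYP-D3(BJ)/def2-SVP. Along the path the bonds change in one stage. The saddle point carries C4-C7 with a bond order of 0.36 at the transition state and N8-C3 with a bond order of 0.31. Among the bonds already present in the partners, it has C7-C3 with a bond order of 1.49, C4-N5 with a bond order of 1.24 and N5-N8 with a bond order of 2.25. C4-C7 has made 37% of its change in bond order, and N8-C3 has made 32% of its change in bond order. On average the two forming bonds stand at 35% of their change in bond order. The blind forecast that the transition state would be early holds: the transition state is early.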